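In `CC/[N+:8]([O-:2])=[CH:4]/c1ccccc1` a phenyl ring sits on C4 and an ethyl group on N8, which bears the formal positive charge, while O2 bears the negative one. In `FC(F)(F)[C:7]#[CH:5]` a trifluoromethyl group sits on C7, and C5 carries a hydrogen. The whole step, with its labels, is `CC/[N+:8]([O-:2])=[CH:4]/c1ccccc1.FC(F)(F)[C:7]#[CH:5]>>CC[N:8]1[O:2][C:7](C(F)(F)F)=[CH:5][C@@H:4]1c1ccccc1`. The product holds a five-membered ring, in which O2 stays bonded to N8. Two bonds form, C4-C5 and O2-C7. C4-N8 drops to a single bond, and C5-C7 drops to a double bond. As drawn, from left to right, this step is a 1,3-dipolar cycloaddition of a nitrone to an alkyne.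

The forecaster reasoned that the trifluoromethyl group would drain electron density from the alkyne and would lower its empty orbital. The forecaster thought the nitrone fairly electron-rich, and it expected this pairing to bring the barrier down. The forecaster expected an exothermic step, and it reasoned that sigma bonds gained at the cost of pi bonds would supply the heat. It expected the lost conjugation between the phenyl group and the nitrone to trim that heat.

A convention comes first: unless something else is named, an energy here is an electronic energy at ωB97M-V/def2-TZVP on geometries from B3LYP-D3(BJ)/def2-SVP in the gas phase and a barrier is counted from the separated molecules. For this saddle point the calculation arrives at a barrier of 11.8 kcal/mol above the separated molecules, in electronic energy at ωB97M-V/def2-TZVP//B3LYP-D3(BJ)/def2-SVP in the gas phase. The blind forecast of 15.0 kcal/mol for the barrier in electronic energy above the separated molecules at ωB97M-V/def2-TZVP//B3LYP-D3(BJ)/def2-SVP in the gas phase lies 3.2 kcal/mol over the calculated value.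

The same structures can then be taken through other levels of theory: on the geometries optimised at B3LYP-D3(BJ)/def2-SVP, the saddle point's and those of the minima on both sides, the barrier in electronic energy above the separated molecules in the gas phase comes to 7.3 kcal/mol at B3LYP-D3(BJ)/def2-SVP, 6.5 kcal/mol at B3LYP-D3(BJ)/6-31G(d), 10.7 kcal/mol at M06-2X/6-311+G(d,p), 10.9 kcal/mol at PBE0-D3(BJ)/def2-TZVP and 11.8 kcal/mol at ωB97M-V/def2-TZVP. Each value can also be set against the level of the geometry itself. For the smaller basis, going from B3LYP-D3(BJ)/def2-SVP to B3LYP-D3(BJ)/6-31G(d)//B3LYP-D3(BJ)/def2-SVP, in electronic energy in the gas phase, moves the barrier, counted from the separated molecules, by 0.8 kcal/mol: the two values count as about the same. Next, going from B3LYP-D3(BJ)/def2-SVP to M06-2X/6-311+G(d,p)//B3LYP-D3(BJ)/def2-SVP, in electronic energy in the gas phase, raises the barrier, counted from the separated molecules, by 3.4 kcal/mol. Then, going from B3LYP-D3(BJ)/def2-SVP to PBE0-D3(BJ)/def2-TZVP//B3LYP-D3(BJ)/def2-SVP, in electronic energy in the gas phase, raises the barrier, counted from the separated molecules, by 3.6 kcal/mol.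

Beginning with the polar medium, at B3LYP-D3(BJ)/def2-SVP, in electronic energy, a conductor-like polarizable continuum model of acetonitrile in place of the gas phase raises the barrier, counted from the separated molecules, by 2.2 kcal/mol, while at B3LYP-D3(BJ)/def2-SVP, in electronic energy, the SMD (solvation model based on density) continuum model of acetonitrile in place of the gas phase raises the barrier, counted from the separated molecules, by 1.4 kcal/mol. Turning to the other medium, at B3LYP-D3(BJ)/def2-SVP, in electronic energy, a conductor-like polarizable continuum model of toluene in place of the gas phase raises the barrier, counted from the separated molecules, by 1.2 kcal/mol, while at B3LYP-D3(BJ)/def2-SVP, in electronic energy, the SMD (solvation model based on density) continuum model of toluene in place of the gas phase raises the barrier, counted from the separated molecules, by 1.3 kcal/mol.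

What remains is where the step leads. The path ends with a reaction energy of -44.5 kcal/mol between the minima at the two ends of the path, in electronic energy at ωB97M-V/def2-TZVP//B3LYP-D3(BJ)/def2-SVP in the gas phase. The calculation also reports a reaction energy of -38.9 kcal/mol between the minima at the two ends of the path, in electronic energy at B3LYP-D3(BJ)/def2-SVP in the gas phase. Beside these stands a reaction energy of -50.2 kcal/mol between the separate, relaxed molecules of the two sides, in electronic energy at ωB97M-V/def2-TZVP//B3LYP-D3(BJ)/def2-SVP in the gas phase. The blind forecast of -39.0 kcal/mol for the reaction energy in electronic energy between the separate, relaxed molecules of the two sides at ωB97M-V/def2-TZVP//B3LYP-D3(BJ)/def2-SVP in the gas phase lies 11.2 kcal/mol over the calculated value.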